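The first reaction is `C[N:3]([O:8]N)[CH:9](N)N>>C[NH:3][C:9](N)(N)[O:8]N`, and the second reaction is `N/[CH:2]=[C:12](\O)[CH:5](N)[C:4](=O)O>>N[CH:2]([C:4](=O)O)/[C:12](O)=[CH:5]\N`. Set the exchange of an oxygen and a hydrogen between a nitrogen and a carbon beside the shift of a carboxylic acid group along a chain of three carbons: which of the two has the higher barrier in electronic energy, and how close do the two barriers come in free energy?

The reactant of the first reaction is an open-chain molecule of seven heavy atoms: two carbons, four nitrogens and one oxygen. Every bond in it is a single bond. N3 is a nitrogen with three heavy neighbours and no hydrogen: it carries a methyl group, the oxygen O8 and the carbon C9. O8 carries an amino group in turn, so the molecule holds a row of nitrogen, oxygen and nitrogen. C9 carries two amino groups and the hydrogen H9. That carbon has three bonds to nitrogen and one to hydrogen. Ten bonds to hydrogen can be counted on the drawing: three at the methyl carbon, two at the amino group on O8, four at the two amino groups on C9, and the bond to H9.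

The changes meet at four atoms. N3-O8 and C9-H9 break, and N3-H9 and C9-O8 form, all in the same step. N3, O8, C9 and H9 are the reacting atoms, and at the transition state they form a ring of four atoms. O8 and H9 trade places across the link between N3 and C9, and that carbon-nitrogen link stays in place. O8 keeps its amino group. In the product N3 carries the methyl group, the former H9 and C9, and it has become a nitrogen with one hydrogen. C9 carries N3, the two amino groups and O8, and it holds four bonds to heteroatoms and none to hydrogen. The one oxygen of the reactant links two nitrogens, whereas in the product it links a carbon and a nitrogen. The drawing still counts ten bonds to hydrogen at the end, and one of them has moved from carbon to nitrogen.

The reactant of the second reaction has nine heavy atoms: four carbons, two nitrogens and three oxygens. Its backbone is a chain of three carbons, C2, C12 and C5, with a double bond between C2 and C12. C2 carries an amino group and a hydrogen. C12 carries a hydroxyl group, so the two carbons of the double bond bear a nitrogen and an oxygen respectively. C5 has four single bonds, to C12, to an amino group, to a hydrogen and to C4. C4 is the carbon of a carboxylic acid group, with its doubly bonded oxygen and its hydroxyl group. Eight bonds to hydrogen can be counted here: two at each amino group, one each at C2 and C5, and one at each hydroxyl group.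

The step moves the acid group from one end of the chain to the other. C5-C4 breaks and C4-C2 forms. C5-C12 rises to a double bond, and C12-C2 drops to a single bond. One bond thus forms and one breaks, and the two remaining changes alter bond order along the chain. C2, C4, C5 and C12 are the reacting atoms, and at the transition state they form a ring of four atoms. The group travels whole, with C4 at its head and its two oxygens in place. The hydroxyl group stays on C12, and each amino group stays on its carbon. In the product C2 is the carbon with four single bonds, to an amino group, a hydrogen, C12 and C4, while C5 carries its amino group and its hydrogen and stands double-bonded to C12. Every bond to hydrogen in the reactant is still there in the product, on the same atom. Stripped of labels, reactant and product show the same connectivity, and the two drawings part in the marks on the double bond.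

Read side by side, the drawings share a few features. Each reaction turns one molecule into one molecule made of the same atoms, and each sends its reacting atoms through a ring of four atoms at the transition state. The contrasts are many. The ring of the first reaction holds a nitrogen, an oxygen, a carbon and a hydrogen; that of the second holds four carbons. The first reaction exchanges an oxygen, with its amino group, and a hydrogen between two bonded neighbours, whereas the second carries a whole group along a chain. The new bonds of the first reaction run to hydrogen and to oxygen, and the new bond of the second runs between two carbons. The first drawing has no double bond on either side of its arrow; the second has one between carbons and one between carbon and oxygen on both sides. A hydroxyl group and a carboxylic acid group appear in the second reaction alone. The oxygen of the first reaction changes one of its neighbours, while all three oxygens of the second keep theirs.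

Across the exchange and the acid shift, one or more of the bonds that form or break in the first reaction end at a hydrogen atom, in the second reaction none does; both start from one molecule and end as one; the two are paired because their electronic barriers lie within 5.0 kcal/mol, their heavy atoms within three, they share no molecule and are not of one class. Each barrier is counted from the minimum at the reactant end of the path; all stand at ωB97M-V/def2-TZVP on geometries from B3LYP-D3(BJ)/def2-SVP in the gas phase. Zero-point and thermal terms come from a frequency calculation at B3LYP-D3(BJ)/def2-SVP, at 298.15 K. The barrier of the first reaction, kind by kind, in kcal/mol: 65.0 (electronic energy), 59.6 (with zero-point energy), 59.7 (enthalpy), 59.4 (free energy, harmonic, 1 atm), 59.4 (free energy, low modes after Grimme, 1 M). From electronic energy to free energy, the second reaction's barrier in kcal/mol reads 61.9 (electronic energy), 59.5 (zero-point energy added), 59.1 (enthalpy), 60.9 (free energy, harmonic, 1 atm), 60.3 (free energy, low modes after Grimme, 1 M). From 1 atm to 1 M neither free-energy barrier moves: in each reaction one species becomes one saddle point. Apart from the standard state, the last step moves the first reaction's barrier by 0.0 and the second's by -0.6 kcal/mol: the low modes' treatment after Grimme.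

In electronic energy the first reaction's barrier is the higher by 3.1 kcal/mol; in free energy (low modes after Grimme, 1 M) the two lie within 1.0 kcal/mol of each other: the gap has closed to within that mark. Step by step, the first reaction's barrier less the second's changes by -3.0 with zero-point energy, by +0.5 on the way to enthalpy, by -2.1 on the way to free energy and by +0.6 kcal/mol in the last step: together -4.0 kcal/mol, from +3.1 kcal/mol in electronic energy to -0.9 kcal/mol in free energy (low modes after Grimme, 1 M); a plus raises the first reaction's barrier against the second's. Of the four steps zero-point energy moves the gap most; that step leads in 74 of every 100 pairs of this kind (a hydrogen at the changing bonds in one reaction alone; both from one molecule to one) drawn as this one is, computed alike, in which one step leads at all; zero-point energy and the last step pull against each other. Zero-point energy shifts the first reaction's barrier by -5.4 and the second reaction's by -2.4 kcal/mol; 3.0 kcal/mol lies between the two steps, and the lower one is the first reaction's. C9-H9 breaks at the carbon that also carries N3 and the two amino groups in the drawn reactant. In the optimised structures, the first reaction has ten modes above 2,500 cm-1 in the reactant and nine at the saddle point; the second has eight and eight; in both the first count equals the number of bonds to hydrogen atoms; the first reaction has one such mode fewer at its saddle point and one bond to hydrogen that breaks, C9-H9; the second reaction has none fewer and none that breaks. Turning to the stretches of the bonds to hydrogen and to everything else, of the two zero-point steps the modes above 2,500 cm-1 give -4.8 in the first reaction and -0.7 kcal/mol in the second, 4.1 kcal/mol apart, the lower in the first reaction; all other modes together give -0.6 in the first and -1.7 kcal/mol in the second. For the exchange and the acid shift as a pair, the zero-point step is the lower where a hydrogen is among the atoms whose bonds form or break, as in 79 of 100 pairs of this kind; here every pair of the kind is counted, whichever step leads, and only the two zero-point steps are compared. Stretches of bonds to hydrogen make up the modes above 2,500 cm-1; the first reaction's saddle point has one such stretch fewer than the reactant, that of the bond to hydrogen that breaks, and that stretch's zero-point energy comes off the barrier; the modes above 2,500 cm-1 put 4.1 kcal/mol between the two zero-point steps, and all other modes together take back 1.1 kcal/mol of it.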